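You have one bond to make and one to break in `CC(=O)c1ccc(C[S:3][O:8][CH2:2][C:7]#[CH:6])cc1>>CC(=O)c1ccc(C[S@@:3]([CH:6]=[C:7]=[CH2:2])=[O:8])cc1`: C6-S3 is the new bond, and C2-O8 is lost. The step drawn here, read from left to right, is a [2,3]-sigmatropic rearrangement of a propargylic sulfenate to an allenyl sulfoxide.

What do you have on the left? Its sulfur, S3, carries two single bonds, one to O8 and one to a methylene carbon that stands on a benzene ring. That ring bears an acetyl group para to the methylene carbon. From O8 you walk to C2, also a methylene carbon, and then to C7, which is joined by a triple bond to C6. C6 ends the chain and bears one hydrogen.

And on the right? S3 now has three neighbours: O8, C6 and the benzylic methylene carbon. O8-S3 rises to a double bond. C6 bears S3 and its one hydrogen, and C6-C7 is drawn triple on the left and double on the right. What has become of C2? It is now a terminal methylene carbon with two hydrogens, and C7-C2 rises to a double bond. C7 stands between two double bonds and bears no hydrogen.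

Where do the two ends of the chain stand? Count along its three carbons: O8 leaves the carbon at one end, C2, and S3 takes up the carbon at the other end, C6. The product's sulfur is drawn with a defined configuration at S3.

The comparison is of electronic energies in the gas phase; by reaction energy is meant the difference between the reactant and the product, each at its lowest located minimum; the geometries come from B3LYP-D3(BJ)/def2-SVP and stay the same at both levels. This step's reaction energy reads 1.8 kcal/mol at B3LYP-D3(BJ)/def2-SVP and -9.8 kcal/mol at B3LYP-D3(BJ)/def2-TZVP: a shift of -11.6 kcal/mol; the reaction energy's sign turns between the two levels. Within the class, over 89 counted steps, the shift has its median at -11.8 kcal/mol; -12.8 kcal/mol to -11.3 kcal/mol holds eight of ten; this step is among those counted and lies inside that span. Given a further step of the class, the estimate of the reaction energy at B3LYP-D3(BJ)/def2-TZVP is the value at B3LYP-D3(BJ)/def2-SVP less 11.8 kcal/mol, give or take 1.0 kcal/mol, that span's farthest reach from its median; that margin is on the change of level alone. For this step the rule yields 1.8 kcal/mol less 11.8 kcal/mol, that is -10.0 kcal/mol; the calculation at B3LYP-D3(BJ)/def2-TZVP has -9.8 kcal/mol, a gap of 0.2 kcal/mol, inside the margin.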